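Here is the drawing. `c1([C:9](c2cc(SC)nc(SC)c2)=[CH2:2])cccc(N(C)C)c1.C[CH:5]C>>[C:9](c1cc(SC)nc(SC)c1)([CH2:2][CH:5](C)C)c1cc(N(C)C)ccc1` C9 carries two rings: a benzene ring with a dimethylamino group and a pyridine ring with two methylthio groups. C2 is a bare methylene, doubly bonded to C9. C5 is the radical carbon of the isopropyl radical, flanked by two methyl groups. Which bonds change? C2-C5 forms. C2-C9 becomes a single bond.

The step is an attack of a carbon radical on the unsubstituted end of a vinyl arene.

Now I ask what the structures promise. The step should release a lot of energy, with a new single bond replacing a pi bond and a product radical stabilised by two aromatic rings. The transition state should therefore be early, with a long C2-C5 distance. The forecaster reasoned that dispersion would hold the radical against the aromatic surface in the reactants. It reasoned that part of that attraction would be lost at the alkene terminus, and that the barrier should grow by that loss.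

I commit to the transition state next. The optimised structure has a C2-C5 length of 2.37 Å in the transition structure and a C2-C9 distance of 1.36 Å in the transition structure. The outer pictures give C2-C9 of length 1.33 Å at the reactant end of the path and a C2-C9 distance of 1.50 Å at the path's end. In the last picture I also read a C2-C5 distance of 1.54 Å at the product end. On the forming bond, the blind forecast of 2.35 Å for C2-C5 in the transition state turned out 0.02 Å too short.

Now I need an energy. For that: barriers start from the partners' complex, in gas-phase electronic energy. The neural network potential OrbMol v2 gave both energies and geometries. How high is the step? It faces a barrier of 4.6 kcal/mol. The blind forecast of 7.0 kcal/mol for the barrier lay 2.4 kcal/mol too high. Where does the step end? I read a reaction energy of -32.8 kcal/mol between the two end minima. A single arrangement and conformer of the partners was followed, and a lower one is not ruled out. The potential approximates ωB97M-V in def2-TZVPD.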